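Look at the two sides as drawn, and start with the groups on and next to the reacting atoms: `C/[N:6]=[CH:8]/[C:4](C1CC1)=[CH:5]\[O:7][SiH:3](C)C>>C[N:6](/[CH:8]=[C:4](/C1CC1)[CH:5]=[O:7])[SiH:3](C)C`.

The step drawn here, read from left to right, is a 1,5-shift of a silyl group from oxygen to nitrogen.

What do you have on the left? Read the molecule from its nitrogen end. N6 bears a methyl group and is joined to C8 by a double bond, so this end of the molecule is an imine. C8 is bonded to C4, and C4 carries the cyclopropyl group. C4 is joined to C5 by a second double bond, and C5 bears O7, which makes the other end a silyl enol ether. What sits on the silicon? Si3 carries one hydrogen and two methyl groups, and its bond to O7 is the one that goes.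

How far apart are the two ends? O7 and N6 close a chain of five atoms: O7, C5, C4, C8 and N6.

And on the right? This molecule is an aldehyde at C5 and an enamine at N6, with Si3 bonded to nitrogen. Which bonds differ? The new bond is N6-Si3, and O7-Si3 is lost. Along the chain, N6-C8 drops to a single bond, C8-C4 rises to a double bond, C4-C5 drops to a single bond, and C5-O7 rises to a double bond.

In this class one molecule becomes another; a single level serves throughout, B3LYP-D3(BJ)/def2-SVP in the gas phase, for geometries and harmonic frequencies too; a reaction energy here is the product side's energy less the reactant side's, taken between the reactant and the product, each at its lowest located minimum. A correction of +0.8 kcal/mol leads from this step's reaction energy of 0.1 kcal/mol in electronic energy to 0.9 kcal/mol with zero-point energy. Zero-point energy is what vibrations hold even at absolute zero; the number of molecules stays the same, so no free motion is traded for vibration: the correction comes from vibrations that have grown stiffer or softer. Leaving the class aside and counting all 14,077 computed steps in which one molecule becomes another, none larger than 26 non-hydrogen atoms, the median of the corrections is 0.0 kcal/mol and four in five fall between -0.9 kcal/mol and +1.8 kcal/mol; without a class to go by, the estimate is the electronic reaction energy itself, give or take 1.8 kcal/mol. Set apart as this class, 66 counted steps show a median correction of +0.7 kcal/mol, with +0.3 kcal/mol to +1.0 kcal/mol for four in five; this step lies inside that range. The class's rule gives a further step's reaction energy with zero-point energy as its electronic reaction energy plus 0.7 kcal/mol, give or take 0.4 kcal/mol, as far as that range reaches from the median; a margin here is on the correction alone, not on the reaction energy's own accuracy. Here the rule by the count of molecules leaves 0.1 kcal/mol as it stands, and the calculation gives 0.9 kcal/mol: a gap of 0.8 kcal/mol, inside that rule's margin of 1.8 kcal/mol. With the class's median instead, 0.1 kcal/mol plus 0.7 kcal/mol makes 0.8 kcal/mol, 0.1 kcal/mol away from the computed 0.9 kcal/mol, inside the class's margin of 0.4 kcal/mol; the nearer estimate is the class's.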